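`O=S(=O)(c1ccccc1)[CH:7]=[N+:3]=[N-:1].CS[CH:4]=[CH2:9]`

Start with the ring of atoms in which the bonds change, five of them in the order C7, N3, N1, C9, C4. Here is the step as drawn, and I want you to read it with me from left to right: `O=S(=O)(c1ccccc1)[CH:7]=[N+:3]=[N-:1].CS[CH:4]=[CH2:9]>>CS[C@H:4]1[C@H:7](S(=O)(=O)c2ccccc2)[N:3]=[N:1][CH2:9]1`. The step drawn here, read from left to right, is a 1,3-dipolar cycloaddition of a diazo compound to an alkene.

Take the left partner. C7 carries one hydrogen and the phenylsulfonyl group, and it is doubly bonded to N3. You will see a formal positive charge on N3 and a formal negative charge on N1, the atom at the end of the chain. Now the right partner. C4 carries one hydrogen and the methylthio group, and C9 is the methylene end of the double bond C4-C9.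

Go across the arrow and you find a five-membered ring with no formal charge on any atom. No atom has left: every atom of the ring comes from one of the two partners. Two bonds form, C7-C4 and N1-C9, and each joins an atom of the left partner to an atom of the right partner. Read the drawing again and you find two further changes: C7-N3 drops to a single bond, and C4-C9 drops to a single bond. In the new ring, C4 holds the methylthio group, C7 holds the phenylsulfonyl group, and C9 is a methylene between C4 and N1.

You need two conventions in hand for what comes next. Unless something else is named, an energy here is an electronic energy at B3LYP-D3(BJ)/def2-SVP in the gas phase, and a barrier is counted from the complex of the two partners. The bond orders are of Wiberg's kind, in the IAO basis.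

Now walk along the path from the reactant end, with your eye on the pairs C7 and C4, N1 and C9. At 4% of the stretch of the path in which the bonds change the electronic energy at B3LYP-D3(BJ)/def2-SVP in the gas phase is 10.0 kcal/mol above the complex of the two partners, with C7-C4 at 2.67 Å (bond order 0.06), N1-C9 at 2.51 Å (0.07).

Where does the transition state lie? The transition state comes at 39% of the stretch of the path in which the bonds change. How high does the path go there? The calculation gives an 18.8 kcal/mol barrier in electronic energy above the complex of the two partners at B3LYP-D3(BJ)/def2-SVP in the gas phase. Beside it stands a 22.1 kcal/mol barrier in electronic energy above the complex of the two partners at ωB97M-V/def2-TZVP//B3LYP-D3(BJ)/def2-SVP in the gas phase. And how far have the bond changes come at that point? Judged by how far the bond changes have come at the transition state, 34% on average (under 40% early, over 60% late), the transition state is early; the per cent of the stretch says where it lies on the way, which is another measure. Along the path the bonds change in one stage.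

And beyond the transition state, where do C7-C4 and N1-C9 stand? At 74% of the stretch of the path in which the bonds change the electronic energy at B3LYP-D3(BJ)/def2-SVP in the gas phase is 3.0 kcal/mol above the complex of the two partners, with C7-C4 at 1.94 Å (bond order 0.75), N1-C9 at 1.80 Å (0.79). At 74% of that stretch the path is not yet at its end: the energy there lies 30.7 kcal/mol above the minimum at the product end of the path. The step as a whole has a -27.7 kcal/mol reaction energy in electronic energy between the minima at the two ends of the path at B3LYP-D3(BJ)/def2-SVP in the gas phase.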